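In `C/[C:9](=[N:1]\O)[C:5](=[O:3])[N:6](C)C` the carbon C9 carries a methyl group, is doubly bonded to the oxime nitrogen N1, and is singly bonded to the carbonyl carbon C5. N1 bears a hydroxyl group. C5 is doubly bonded to O3 and holds the amide nitrogen N6, which carries two methyl groups.

What has to happen to reach `CC(=C=O)N(O)N(C)C`? With labels, the step is `C/[C:9](=[N:1]\O)[C:5](=[O:3])[N:6](C)C>>C[C:9]([N:1](O)[N:6](C)C)=[C:5]=[O:3]`. The dimethylamino group leaves the carbonyl carbon and arrives on the oxime nitrogen. N6-C5 breaks, and N6-N1 forms. C9-N1 drops to a single bond, and C5-C9 rises to a double bond. In the product C5 has two neighbours, C9 and O3, each drawn with a double bond, while N1 holds the hydroxyl group, C9 and N6.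

Which atoms take part at the saddle point? N6 passes from C5 to N1 across C9, and the reacting atoms N6, C5, C9 and N1 form a ring of four atoms at the transition state.

Where do the geometries come from? The saddle point and the minima on both sides of it were optimised at B3LYP-D3(BJ)/def2-SVP in the gas phase; each other level is a single point on those geometries. How high is the climb, and how does its value move when the level is changed? One convention comes ahead of the numbers: unless something else is named, an energy here is an electronic energy at B3LYP-D3(BJ)/def2-SVP in the gas phase, and a barrier is counted from the minimum at the reactant end of the path.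

What does leaving out the dispersion correction do? In electronic energy in the gas phase, the change from B3LYP-D3(BJ)/def2-SVP to B3LYP/def2-SVP//B3LYP-D3(BJ)/def2-SVP moves the barrier, counted from the minimum at the reactant end of the path, by 0.8 kcal/mol, which counts as about the same.

What does the next level do? In electronic energy in the gas phase, the change from B3LYP-D3(BJ)/def2-SVP to M06-2X/def2-TZVP//B3LYP-D3(BJ)/def2-SVP raises the barrier, counted from the minimum at the reactant end of the path, by 4.0 kcal/mol.

And the remaining one? In electronic energy in the gas phase, the change from B3LYP-D3(BJ)/def2-SVP to ωB97M-V/def2-TZVP//B3LYP-D3(BJ)/def2-SVP raises the barrier, counted from the minimum at the reactant end of the path, by 2.2 kcal/mol.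

Where do the barriers themselves stand? For this migration, on the geometries optimised at B3LYP-D3(BJ)/def2-SVP, the saddle point's and those of the minima on both sides, the barrier in electronic energy above the minimum at the reactant end of the path in the gas phase comes to 67.7 kcal/mol at B3LYP-D3(BJ)/def2-SVP, 68.5 kcal/mol at B3LYP/def2-SVP, 71.7 kcal/mol at M06-2X/def2-TZVP and 69.9 kcal/mol at ωB97M-V/def2-TZVP.

What separates the two ends of the path? At the geometry's own level the calculation finds a 54.0 kcal/mol reaction energy in electronic energy between the minima at the two ends of the path at B3LYP-D3(BJ)/def2-SVP in the gas phase. Next comes a 54.4 kcal/mol reaction energy in electronic energy between the minima at the two ends of the path at B3LYP/def2-SVP//B3LYP-D3(BJ)/def2-SVP in the gas phase. The third level yields a 52.6 kcal/mol reaction energy in electronic energy between the minima at the two ends of the path at M06-2X/def2-TZVP//B3LYP-D3(BJ)/def2-SVP in the gas phase. The fourth returns a 52.6 kcal/mol reaction energy in electronic energy between the minima at the two ends of the path at ωB97M-V/def2-TZVP//B3LYP-D3(BJ)/def2-SVP in the gas phase.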